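`N([C@@H]([C@H](C)C(O)=O)C(O)=O)C(=O)c1ccc(-[c:9]2[n:3][n:2][c:1](C)[n:5][n:4]2)cc1.[C@@H]12C[C@H](CC2)[CH:7]=[CH:6]1`

The question asks how high the barrier of this step is, and how long the bonds C9-C7 and C1-C6 are at its transition state: `N([C@@H]([C@H](C)C(O)=O)C(O)=O)C(=O)c1ccc(-[c:9]2[n:3][n:2][c:1](C)[n:5][n:4]2)cc1.[C@@H]12C[C@H](CC2)[CH:7]=[CH:6]1>>[C@@H](C)(C(=O)O)[C@H](NC(=O)c1ccc([C@:9]23[C@H:7]4[C@H:6]([C@@H]5CC[C@H]4C5)[C@@:1](C)([N:5]=[N:4]3)[N:2]=[N:3]2)cc1)C(O)=O`.

The drawn reactants are the substrate and the norbornene. The substrate holds a six-membered ring of four nitrogens and two carbons. In that ring C9 bears the aryl ring, which carries an amide at its para position, and C1 bears a methyl group. The norbornene offers its double bond C7-C6. In the product C9-C7 and C1-C6 are new bonds, and C7-C6 drops to a single bond. N5-N4 and N3-N2 rise to double bonds in the product, while N4-C9, C9-N3, C1-N5 and C1-N2 drop to single bonds. The reaction is a cycloaddition of an alkene to a tetrazine, as far as the bicycle that still holds nitrogen.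

The forecaster was shown the drawings, the bonds that change, the method and what was asked, but no number. The forecaster reasoned that the four ring nitrogens would give the tetrazine a very low-lying empty orbital. It thought that the para amide would lower that orbital slightly further. It reasoned that the raised occupied orbital of the norbornene would help too. The forecaster argued that the partners would sit in bound contact and that part of this contact would be given up at the saddle point. The forecaster judged the barrier from these points. The forecaster expected the two ends of the ring to differ slightly. It reasoned that C9 would lose the conjugation of its aryl ring with the tetrazine as it pyramidalises. It reasoned that C1 would pyramidalise more easily with only a small methyl group. The forecaster expected C1-C6 to be slightly shorter than C9-C7 and expected the difference to remain small.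

Now the calculation. The neural network potential OrbMol v2 gave both geometries and energies. The potential was trained to match ωB97M-V with def2-TZVPD. A small network trained on like steps at the potential's target DFT level corrected both geometries and energies. Barriers count from the complex of the two partners, in gas-phase electronic energy.

The step has to clear a 15.4 kcal/mol barrier. The blind forecast of 13.0 kcal/mol for the barrier proved 2.4 kcal/mol too low. Across the whole step the computation yields a reaction energy that comes to -21.7 kcal/mol between the minima at either end. One conformer and arrangement of the partners was followed, and a lower one may exist.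

How far have the bonds changed at the transition state? GFN2-xTB gave both the charges and the Wiberg bond orders. The two new bonds carry a C9-C7 bond order of 0.27 at the saddle point and a C1-C6 bond order of 0.30. The alkene bond shows a C7-C6 bond order of 1.52. The carbon-nitrogen bonds at C9 show an N4-C9 bond order of 1.22 and a C9-N3 bond order of 1.25. Those at C1 show a C1-N5 bond order of 1.22 and a C1-N2 bond order of 1.25. The nitrogen-nitrogen bonds show an N5-N4 bond order of 1.56 and an N3-N2 bond order of 1.51.

The new bonds have as their final lengths C9-C7 at 1.56 Å at the path's end and C1-C6 at 1.55 Å at the path's product end. Of the lengths asked about, the calculation returns C9-C7 of length 2.20 Å in the transition structure. The guess of 2.27 Å for C9-C7 turned out 0.07 Å too long. C1-C6 at the saddle point, 2.15 Å, is shorter than C9-C7, 2.20 Å. The blind guess of 2.19 Å for C1-C6 at the saddle proved 0.04 Å too long.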